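Look at what has to happen between `Br[C:4]#[N+:7][O-:6]` and `O=C(C1CC1)[CH:5]=[CH2:3]`. C4-C3 forms, and O6-C5 forms. Those are the two new bonds, and as drawn no bond breaks. What else changes in the drawing? The triple bond C4-N7 drops to a double bond, and the double bond C3-C5 drops to a single bond. The product is `O=C(C1CC1)[C@@H:5]1[O:6][N:7]=[C:4](Br)[CH2:3]1`, where you find C4 still carrying the bromine and C5 carrying the ketone group with its cyclopropyl ring.

What does the saddle point look like? The reacting atoms C3, C4, N7, O6 and C5 form a ring of five atoms there, and the enone is s-cis. This saddle point, and the minima on both sides of it, were optimised at B3LYP-D3(BJ)/def2-SVP in the gas phase. Every other level you will hear about today is a single point on those geometries.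

Now you need a convention for the energies, and I state it once: unless something else is named, an energy here is an electronic energy at B3LYP-D3(BJ)/def2-SVP in the gas phase, and a barrier is counted from the separated molecules.

Here are the questions I want you to carry. How high is the barrier of this step? And by how much does the answer differ when you keep the geometries and exchange the level?

Take the differences to begin with, level by level. Keep the basis set and change the functional: going from B3LYP-D3(BJ)/def2-SVP to ωB97X-D/def2-SVP//B3LYP-D3(BJ)/def2-SVP, in electronic energy in the gas phase, raises the barrier, counted from the separated molecules, by 4.6 kcal/mol. Then take the triple-zeta basis set with that second functional: going from B3LYP-D3(BJ)/def2-SVP to ωB97X-D/def2-TZVP//B3LYP-D3(BJ)/def2-SVP, in electronic energy in the gas phase, raises the barrier, counted from the separated molecules, by 6.7 kcal/mol.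

With the shifts in hand, you can take down the barriers themselves, in the same order of levels: on the geometries optimised at B3LYP-D3(BJ)/def2-SVP, the saddle point's and those of the minima on both sides, the barrier in electronic energy above the separated molecules in the gas phase comes to 1.6 kcal/mol at B3LYP-D3(BJ)/def2-SVP, 6.2 kcal/mol at ωB97X-D/def2-SVP and 8.3 kcal/mol at ωB97X-D/def2-TZVP.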